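For the step `c1c(N2C[C@@H](OC2=O)CNC(C)=O)ccc(c1F)-c1[c:5]c(OC[CH:7]=[CH2:8])c(cc1)/C=N/N1CCS(=O)(=O)CC1>>C(NC[C@@H]1OC(N(C1)c1cc(c(cc1)-c1[c:5]2[C@@H:7]([CH2:8])COc2c(/C=N/N2CCS(=O)(=O)CC2)cc1)F)=O)(=O)C`, which bonds change, how long are they at the saddle point, and how large is the barrier?

In the reactant, C5 is a ring carbon that carries the unpaired electron and bears no hydrogen. On one side of C5 sits the ring carbon bearing the allyl ether oxygen, and on the other side sits the ring carbon bearing the fluorinated aryl ring. The oxygen holds the allyl group: a methylene, then C7 with one hydrogen, then the terminal C8 with two hydrogens, and a double bond joins C7 and C8. As drawn, C7-C5 forms and nothing breaks. C8-C7 becomes a single bond, and in the product C8 is a methylene carrying the unpaired electron.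

In kind, the step is an attack of an aryl radical on an allyl group that closes a five-membered ring.

How far apart are C7 and C5 at the saddle point, and what length does the alkene bond have there? The optimised transition state has C7-C5 measuring 2.32 Å at the transition state, alongside C8-C7 at 1.34 Å in the transition structure. The reactant side has C8-C7 at 1.32 Å at the reactant end of the path. The product side has a C7-C5 separation of 1.52 Å at the end of the path, alongside C8-C7 at 1.48 Å in the path's last minimum.

How high is the barrier, and what is the reaction energy? On the energies, numbers mean gas-phase free energy (298 K, 1 atm, Grimme's treatment of low modes), counted from the starting minimum. Both energies and geometries rest on a neural network potential named OrbMol v2. The ring closure has a barrier of 2.7 kcal/mol. The calculation assigns the step a reaction energy that comes to -33.3 kcal/mol between the minima at either end. The path was traced from a single initial conformer. The potential approximates ωB97M-V with def2-TZVPD.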